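Question: how high is the barrier of the step `C[C@H:7]1[C:8](=O)[CH:4]=[C:5]1C(F)(F)F>>C/[CH:7]=[C:5](\C(F)(F)F)[CH:4]=[C:8]=O`, and what does "the barrier" mean when one saddle point can be quoted as several numbers?

Answer: the bond to be broken is C8-C7, the ring bond between C8, which carries the oxygen, and C7. As drawn, no bond forms between atoms that were apart. The drawn reactant has a four-membered ring, and the drawn product has none. Also as drawn, C8-C4 rises to a double bond, C5-C7 rises to a double bond, and C4-C5 drops to a single bond. C8 keeps its oxygen, C7 its methyl group and C5 its trifluoromethyl group.

The step drawn here, read from left to right, is an electrocyclic ring opening of a cyclobutenone to a vinylketene.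

Three things are open from these structures alone. How high does the saddle point of this step lie above the reactant? How far does that number move when the geometries stay and the energy is taken at another level? And where does the step lead, above or below its start?

An answer needs its convention named. What follows is electronic energy at ωB97M-V/def2-TZVP on geometries from B3LYP-D3(BJ)/def2-SVP in the gas phase, with each barrier counted from the reactant at its lowest located minimum, wherever nothing else is named. For the opening of the ring, the calculation finds a barrier of 28.2 kcal/mol above the reactant at its lowest located minimum, in electronic energy at ωB97M-V/def2-TZVP//B3LYP-D3(BJ)/def2-SVP in the gas phase.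

That is one number for one saddle point. With the saddle point and the minima on both sides kept as optimised at B3LYP-D3(BJ)/def2-SVP, the barrier in electronic energy above the reactant at its lowest located minimum in the gas phase comes to 24.8 kcal/mol at B3LYP-D3(BJ)/def2-SVP, 27.6 kcal/mol at M06-2X/6-311+G(d,p), 26.4 kcal/mol at PBE0-D3(BJ)/def2-TZVP, 28.7 kcal/mol at ωB97X-D/def2-TZVP and 28.2 kcal/mol at ωB97M-V/def2-TZVP.

Each shift is read against the level that made the geometries. Set against B3LYP-D3(BJ)/def2-SVP, M06-2X/6-311+G(d,p)//B3LYP-D3(BJ)/def2-SVP raises the barrier, counted from the reactant at its lowest located minimum, by 2.8 kcal/mol; both barriers are in electronic energy in the gas phase. In the second comparison, set against B3LYP-D3(BJ)/def2-SVP, PBE0-D3(BJ)/def2-TZVP//B3LYP-D3(BJ)/def2-SVP raises the barrier, counted from the reactant at its lowest located minimum, by 1.6 kcal/mol; both barriers are in electronic energy in the gas phase. In the third, set against B3LYP-D3(BJ)/def2-SVP, ωB97X-D/def2-TZVP//B3LYP-D3(BJ)/def2-SVP raises the barrier, counted from the reactant at its lowest located minimum, by 3.9 kcal/mol; both barriers are in electronic energy in the gas phase.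

All of these are readings of one saddle point, and the structure stays as it was. What remains is the other end of the path, the vinylketene `C/C=C(/C=C=O)C(F)(F)F`, reached from `C[C@H]1C(=O)C=C1C(F)(F)F`.

The step ends with a reaction energy that comes to -1.3 kcal/mol between the minima at the two ends of the path, in electronic energy at ωB97M-V/def2-TZVP//B3LYP-D3(BJ)/def2-SVP in the gas phase. The path also shows a reaction energy that comes to -3.8 kcal/mol between the minima at the two ends of the path, in electronic energy at B3LYP-D3(BJ)/def2-SVP in the gas phase.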